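On seeing `C/[C:2](O)=[C:8](\O)[CH:6](C)[CH:7]=O` beside `C[C:2](O)([CH:7]=O)/[C:8](O)=[CH:6]/C`, the forecaster thought of a formyl group that migrates in a single event. As drawn, the aldehyde carbon C7 is bonded to C6 in the reactant and to C2 in the product. C2 and C6 are both joined to C8, so C7 moves across a chain of three carbons. C2-C7 forms and C7-C6 breaks. The double bond drawn between C2 and C8 appears in the product between C8 and C6. C2 and C8 each carry a hydroxyl group, and C2 and C6 each carry a methyl group. The reacting atoms C2, C8, C6 and C7 make up a ring of four atoms at the transition state.

The forecaster reasoned that the enediol would act as the nucleophilic partner toward C7. It reasoned that the carbonyl group of C7 could take up electron density while the bond to C6 loosened. The forecaster pictured C7 partly bonded to both C2 and C6 at once. A passage through a four-centre arrangement should be costly in the forecaster's view, since nothing in the isolated molecule would assist the hydroxyl groups. The forecaster assumed that reactant and product would lie close in energy, so the transition state was expected to be central. Both bonds to C7 were expected to be stretched beyond a normal single bond. The forecaster argued that the hydroxyl group on C2 should let bonding to C7 begin from a greater distance, so the forming bond was expected to be the slightly longer of the two.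

The geometry of the saddle point comes before its energy. The migrating carbon starts with C7-C6 at 1.51 Å at the reactant end of the path. The optimised saddle point has C2-C7 at 1.82 Å at the transition state. The forecast of 2.15 Å for C2-C7 was 0.33 Å too long. The bond to the carbon that is being left stands with C7-C6 at 1.84 Å. For this distance, the forecast of 2.10 Å for C7-C6 was 0.26 Å too long. Side by side, C2-C7 at the transition state, 1.82 Å, and C7-C6, 1.84 Å, are about the same. The motion across the saddle point is characterised by a single imaginary frequency of 757i cm-1; of the stretching of the two forming and breaking bonds in the imaginary mode, C2-C7 makes up 47%.

How far has the bonding itself changed? A convention is needed here: by bond order is meant the Wiberg bond order in the IAO basis, by charge the IAO charge, at B3LYP-D3(BJ)/def2-SVP. The computed structure shows a bond order of 0.58 for C2-C7 at the transition state and a bond order of 0.58 for C7-C6. The carbon chain under the migrating group has a bond order of 1.19 for C8-C6 and a bond order of 1.09 for C2-C8. In terms of progress, C2-C7 has covered 61% of the way to its product bond order, and C7-C6 has covered 41% of the way to its product bond order. On average the two forming and breaking bonds stand at 51% of their change in bond order. As to where the saddle point lies along the path, the blind forecast that the transition state would be central holds: this is a central transition state.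

The remaining question is the height of the saddle point. The convention for energies is this: unless something else is named, an energy here is an electronic energy at ωB97M-V/def2-TZVP on geometries from B3LYP-D3(BJ)/def2-SVP in the gas phase, and a barrier is counted from the minimum at the reactant end of the path. The two ends of the path are separated by a reaction energy of 0.4 kcal/mol in electronic energy between the minima at the two ends of the path at ωB97M-V/def2-TZVP//B3LYP-D3(BJ)/def2-SVP in the gas phase. The climb to the four-membered arrangement comes out as a barrier of 47.4 kcal/mol in electronic energy above the minimum at the reactant end of the path at ωB97M-V/def2-TZVP//B3LYP-D3(BJ)/def2-SVP in the gas phase. Against this value, the blind forecast of 33.0 kcal/mol for the barrier in electronic energy above the minimum at the reactant end of the path at ωB97M-V/def2-TZVP//B3LYP-D3(BJ)/def2-SVP in the gas phase was 14.4 kcal/mol too low.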